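`CC(C)(C)[S@:4](=O)[O:5][CH2:3][C:6](C)=[CH2:2]`

Start with the sulfur: S4 carries a tert-butyl group, a doubly bonded oxygen and O5, and O5 leads through the methylene carbon C3 to C6. C6 bears a methyl group and a double bond to the methylene end C2. Here is the step as drawn: `CC(C)(C)[S@:4](=O)[O:5][CH2:3][C:6](C)=[CH2:2]>>CC(C)(C)[S:4](=O)([CH2:2][C:6](C)=[CH2:3])=[O:5]`. As drawn, from left to right, this step is a [2,3] rearrangement of an allyl sulfinate to an allyl sulfone.

On the right-hand side, S4 holds two doubly bonded oxygens, the tert-butyl group and C2. Reading the two sides against each other, the new bond C2-S4 forms and C3-O5 breaks. C6-C3 rises to a double bond, C2-C6 drops to a single bond, and O5-S4 rises to a double bond. So the carbon that ends up on sulfur is C2, and C3 becomes the new alkene end.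

The calculation locates the saddle point and the minima on both sides at B3LYP-D3(BJ)/def2-SVP in the gas phase, and at that saddle point the reacting atoms S4, O5, C3, C6 and C2 form a ring of five atoms. Every other level here is a single point on those optimised structures. How high is the barrier for moving the allyl unit from oxygen to sulfur? How much does that number change with the level? And what does the whole step cost or release?

What follows is electronic energy at B3LYP-D3(BJ)/def2-SVP in the gas phase, with each barrier counted from the reactant at its lowest located minimum, wherever nothing else is named. The climb to the saddle point comes out as a 35.6 kcal/mol barrier above the reactant at its lowest located minimum, in electronic energy at B3LYP-D3(BJ)/def2-SVP in the gas phase. A single point on the optimised structures yields a 43.2 kcal/mol barrier above the reactant at its lowest located minimum, in electronic energy at M06-2X/6-31G(d)//B3LYP-D3(BJ)/def2-SVP in the gas phase. A further single point yields a 35.7 kcal/mol barrier above the reactant at its lowest located minimum, in electronic energy at ωB97X-D/def2-TZVP//B3LYP-D3(BJ)/def2-SVP in the gas phase.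

Now the whole step, from `C=C(C)CO[S@@](=O)C(C)(C)C` to `C=C(C)CS(=O)(=O)C(C)(C)C`. The level of the optimisation puts it at a reaction energy that comes to 3.3 kcal/mol between the reactant and the product, each at its lowest located minimum, in electronic energy at B3LYP-D3(BJ)/def2-SVP in the gas phase. The first single point brings a reaction energy that comes to 0.6 kcal/mol between the reactant and the product, each at its lowest located minimum, in electronic energy at M06-2X/6-31G(d)//B3LYP-D3(BJ)/def2-SVP in the gas phase. The second brings a reaction energy that comes to -13.3 kcal/mol between the reactant and the product, each at its lowest located minimum, in electronic energy at ωB97X-D/def2-TZVP//B3LYP-D3(BJ)/def2-SVP in the gas phase.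

What separates each single point from the level of the optimisation, taking the barrier alone? From B3LYP-D3(BJ)/def2-SVP to M06-2X/6-31G(d)//B3LYP-D3(BJ)/def2-SVP the barrier, counted from the reactant at its lowest located minimum, rises by 7.6 kcal/mol; both barriers are in electronic energy in the gas phase. For the second single point, from B3LYP-D3(BJ)/def2-SVP to ωB97X-D/def2-TZVP//B3LYP-D3(BJ)/def2-SVP the barrier, counted from the reactant at its lowest located minimum, moves by 0.1 kcal/mol: the two values count as about the same; both barriers are in electronic energy in the gas phase.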